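`C[C:3]#[N+:6][C-:1](CC#N)[CH:5]=[C:8](C)[CH3:4]`

H4-C4 has to break and H4-C3 has to form in `C[C:3]#[N+:6][C-:1](CC#N)[CH:5]=[C:8](C)[CH3:4]>>C/[CH:3]=[N:6]/[C:1](CC#N)=[CH:5]\[C:8](C)=[CH2:4]`. As drawn, from left to right, this step is a [1,6] shift of hydrogen from a methyl group, cis to the dipole on the far carbon of the vinyl group, to the nitrile carbon of a C-vinyl nitrile ylide, giving a 2-azatriene.

What else does the drawing demand? C4 is a methyl carbon on C8, and C4-C8 rises to a double bond. C8-C5 drops to a single bond, and C5-C1 rises to a double bond. The link between the nitrogen and the nitrile carbon, drawn triple in the ylide, is drawn double in the product. C3 carries a methyl group, C8 bears a further methyl group beside C4, and C1 carries a cyanomethyl group. The hydrogen has to travel from C4 to C3, the two ends of the chain C4, C8, C5, C1, N6, C3.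

That leaves open questions. Does the path break into separate stages? Does one of the two bonds to H4 run ahead of the other? Where between reactant and product does the saddle point lie, and how high is it?

A definition comes in here: by bond order is meant the Wiberg bond order in the IAO basis, by charge the IAO charge, at B3LYP-D3(BJ)/def2-SVP.

How does the path run? Along the path the bonds change in one stage. The saddle point has a single imaginary frequency of 1076i cm-1. Which bond carries that motion? In the mode, H4-C3 makes up 53% of the stretching of the two forming and breaking bonds in the imaginary mode, and H4-C4 makes up 47% of the stretching of the two forming and breaking bonds in the imaginary mode.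

How long are the two bonds at the saddle point? The optimised structure has H4-C3 at 1.43 Å and H4-C4 at 1.30 Å at the transition state. The hydrogen starts out with H4-C4 measuring 1.11 Å at the reactant end of the path, and the path ends with H4-C3 measuring 1.11 Å at the product end of the path.

Lengths alone leave open how far each bond has come, so the bond orders are needed. The saddle point has H4-C4 with a bond order of 0.54 at the transition state and H4-C3 with a bond order of 0.39. Measured between the two ends, H4-C4 has made 43% of its change in bond order, and H4-C3 has made 42% of its change in bond order. At the transition state, H4-C4 and H4-C3 are about equally far along. On average the two forming and breaking bonds stand at 43% of their change in bond order at the transition state, and this is a central transition state.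

And the heavy-atom chain? The calculation has C4-C8 with a bond order of 1.25 at the transition state, C5-C1 with a bond order of 1.28 and C8-C5 with a bond order of 1.52. N6-C1 is drawn single on both sides, and the computed structure has N6-C1 with a bond order of 1.40.

What charge does the hydrogen carry on its way across? The atom has 0.13 e on H4 at the reactant end of the path and 0.13 e on H4 at the transition state. And the atom that receives it? That atom has -0.04 e on C3 at the reactant end of the path and 0.03 e on C3 at the transition state.

Now the energy. Energies are given in free energy (low modes after Grimme, 1 M) at ωB97M-V/def2-TZVP//B3LYP-D3(BJ)/def2-SVP in the gas phase and a barrier is counted from the minimum at the reactant end of the path, unless something else is named. The climb to the saddle point comes out as a 12.6 kcal/mol barrier at ωB97M-V/def2-TZVP//B3LYP-D3(BJ)/def2-SVP in the gas phase, in free energy (low modes after Grimme, 1 M), above the minimum at the reactant end of the path. Where does the step end? The step closes with a -23.9 kcal/mol reaction energy at ωB97M-V/def2-TZVP//B3LYP-D3(BJ)/def2-SVP in the gas phase, in free energy (low modes after Grimme, 1 M), between the minima at the two ends of the path.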